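Start with what is drawn in `C=[CH:2][N@@H+:6](O)[O-:4]`. N6 carries four things: the vinyl carbon C2, a hydroxyl group, a hydrogen and the oxide oxygen O4. N6 has the formal positive charge and O4 the formal negative one. In `C=[CH:2][O:4][NH:6]O` both formal charges are gone, and C2 now sits on O4, with N6 keeping its hydrogen and its hydroxyl group. So C2-O4 forms and N6-C2 breaks, while N6 and O4 stay joined in both drawings. The vinyl carbon simply moves from one neighbour to the next one, and the three reacting atoms make a ring of three atoms at the transition state. The terminal methylene end of the vinyl group is attached to C2 and takes no part in the bonds that change.

What would one expect from these drawings alone? The forecaster reasoned that the link from nitrogen to carbon would have to be loosened a good deal before oxygen could take over. It therefore expected the breaking bond to be stretched clearly beyond its usual length at the saddle point. The forecaster thought that the new bond to oxygen should still be long there, since a weak first contact should be enough once the pull toward the neutral product sets in. On that reasoning the breaking bond was expected to be further along than the forming one. The forecaster judged that the small ring should cost something, and it expected a barrier that could still be climbed.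

Now to the optimised saddle point, which has 1.66 Å for C2-O4 and 1.50 Å for N6-C2 at the transition state. For the breaking bond the reference is N6-C2 measuring 1.48 Å at the reactant end of the path, and for the new bond it is C2-O4 measuring 1.36 Å at the product end of the path. On the forming bond, the blind forecast of 1.95 Å for C2-O4 at the transition state was 0.29 Å too long. The forecast of 1.85 Å for N6-C2 was 0.35 Å too long.

How far has each bond come? A word on definitions: the bond orders are of Wiberg's kind, in the IAO basis and the charges are IAO charges, at B3LYP-D3(BJ)/def2-SVP. By that count C2-O4 stands at 49% of its change in bond order at the transition state, and N6-C2 stands at 18% of its change in bond order. As for the sequence, along the path C2-O4 changes before N6-C2. Regarding which bond is the more advanced, the blind forecast that N6-C2 would be further along than C2-O4 at the transition state does not hold: C2-O4 is further along than N6-C2 at the transition state.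

That leaves the energies, and what follows is electronic energy at ωB97M-V/def2-TZVP on geometries from B3LYP-D3(BJ)/def2-SVP in the gas phase wherever nothing else is named, with each barrier counted from the minimum at the reactant end of the path. The shift of the vinyl group ends with a -14.0 kcal/mol reaction energy in electronic energy between the minima at the two ends of the path at ωB97M-V/def2-TZVP//B3LYP-D3(BJ)/def2-SVP in the gas phase. Getting over the top means a barrier in electronic energy above the minimum at the reactant end of the path at ωB97M-V/def2-TZVP//B3LYP-D3(BJ)/def2-SVP in the gas phase that comes to 39.8 kcal/mol. For the height of the climb, the blind forecast of 28.0 kcal/mol for the barrier in electronic energy above the minimum at the reactant end of the path at ωB97M-V/def2-TZVP//B3LYP-D3(BJ)/def2-SVP in the gas phase was 11.8 kcal/mol too low.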